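The starting molecule `N[c:9]1n[c:4](N)[nH:6][c:7]1N` is a five-membered ring that carries three amino groups. Each of the ring carbons C4, C7 and C9 bears one of them. N6 is the ring nitrogen that carries a hydrogen, and it is bonded to both C4 and C7. C9 is bonded to C7 and to the unlabelled ring nitrogen, which in turn is bonded to C4.

In the product `[H]/[N:6]=[C:7](\N)[C@@:9]1(N)N=[C:4]1N` the five-membered ring is gone. C9, the unlabelled nitrogen and C4 make up a three-membered ring, and C9 still holds its amino group. C7 hangs outside that ring, attached to C9, with its own amino group and a double bond to N6, which keeps its hydrogen.

Two changes can be read straight off the drawings. C4-C9 forms, and this closes the small ring. N6-C4 breaks, and this opens the large one. The reacting atoms C4, N6, C7 and C9 form a ring of four atoms at the transition state.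

Several things remain open. Do the two bonds change in one go or in sequence? Where do the atoms stand on the way up and on the way down? How high is the barrier?

Two conventions come before any number. For the bonds, charges are IAO charges and bond orders are Wiberg bond orders in the IAO basis. For the energies, energies are given in electronic energy at B3LYP-D3(BJ)/def2-SVP in the gas phase, unless something else is named, and a barrier is counted from the minimum at the reactant end of the path.

What is there to see on the reactant side of the path? The distance between N6 and C4 and the gap across the ring from C4 to C9 are the things to look at: 26% into the stretch of the path in which the bonds change, the electronic energy at B3LYP-D3(BJ)/def2-SVP in the gas phase stands at 49.0 kcal/mol above the minimum at the reactant end of the path; C4-C9 is 2.13 Å long (bond order 0.08), N6-C4 is 1.85 Å long (0.69).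

Which of the two bonds moves ahead of the other? In the calculation, along the path N6-C4 changes before C4-C9.

How high is the top? The saddle point of the path stands for a 76.6 kcal/mol barrier in electronic energy above the minimum at the reactant end of the path at B3LYP-D3(BJ)/def2-SVP in the gas phase. A single-point energy on the same geometries yields a 78.4 kcal/mol barrier in electronic energy above the minimum at the reactant end of the path at ωB97M-V/def2-TZVP//B3LYP-D3(BJ)/def2-SVP in the gas phase.

What remains is the product side, where the contact between C4 and C9 and the separation of N6 from C4 are again the quantities to watch: 76% into the stretch of the path in which the bonds change, the electronic energy at B3LYP-D3(BJ)/def2-SVP in the gas phase stands at 72.9 kcal/mol above the minimum at the reactant end of the path; C4-C9 is 1.76 Å long (bond order 0.59), N6-C4 is 2.28 Å long (0.14).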